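`C/[N+:8]([CH2-:6])=[CH:7]/C#N.C/[CH:5]=[CH:4]/[N+](=O)[O-]>>C[N:8]1[CH2:6][C@H:4]([N+](=O)[O-])[C@@H:5](C)[C@H:7]1C#N`

`C/[N+:8]([CH2-:6])=[CH:7]/C#N.CS(=O)(=O)/[CH:4]=[CH:5]/C>>CS(=O)(=O)[C@@H:4]1[CH2:6][N:8](C)[C@@H:7](C#N)[C@H:5]1C`

One class holds both reactions shown: taken from left to right as drawn, either one is a 1,3-dipolar cycloaddition of an azomethine ylide to an alkene.

Both the nitro member and the methylsulfonyl member start from the same azomethine ylide on the left-hand side: a methylene end C6 with a formal negative charge, a nitrogen N8 with a formal positive charge and a methyl group, and C7 bearing a cyano group. Beside it stands an alkene whose two carbons are C5, bearing a methyl group, and C4. The right-hand side of each reaction is a single molecule, a five-membered ring made up of N8, C6, C4, C5 and C7, with the formal charges on C6 and N8 gone. Two bonds form, C7-C5 and C6-C4, and these close the ring. Neither member loses a bond outright: C5-C4 drops to a single bond, and the carbon-nitrogen double bond at C7 is drawn single on the right-hand side.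

One group is changed, the one on C4: a nitro group, attached through nitrogen, in the nitro member, and a methylsulfonyl group, attached through sulfur, in the methylsulfonyl member. On the left-hand side it stands on an alkene carbon, on the right-hand side on a ring carbon. On both sides that carbon is C4, an atom whose bonds change, and the group stands next to C5.

Structures are not part of the comparison: reactants and products are those optimised at B3LYP-D3(BJ)/def2-SVP for both levels; lower means more negative or less positive, and a lower member is named only where the two differ by more than 1.0 kcal/mol; the four reaction energies are electronic energies, computed for the gas phase; both reaction energies are defined alike: the difference between the separate, relaxed molecules of the two sides, with the left-hand side subtracted.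

For the reaction energy at B3LYP/def2-SVP the calculation returns -48.6 kcal/mol for the nitro member and -50.7 kcal/mol for the methylsulfonyl member: the methylsulfonyl member is lower in reaction energy by 2.1 kcal/mol.

At B3LYP-D3(BJ)/def2-SVP the reaction energy of the nitro member is -57.3 kcal/mol and that of the methylsulfonyl member -61.2 kcal/mol; the methylsulfonyl member's reaction energy is the lower of the two, by 3.9 kcal/mol.

On paper, the methylsulfonyl member's reaction forwards and the nitro member's backwards add up to an exchange, whose energy is the methylsulfonyl member's reaction energy less the nitro member's.

Between B3LYP/def2-SVP and B3LYP-D3(BJ)/def2-SVP the shifts in reaction energy are -8.7 kcal/mol for the nitro member, -10.5 kcal/mol for the methylsulfonyl member; with its sign, the difference is -2.1 kcal/mol before and -3.9 kcal/mol after the change, 1.8 kcal/mol apart.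

For 381 pairs from 354 reactions of the class, 0.7 kcal/mol is the median size of a difference's change, 7.8 kcal/mol that of a reaction energy's shift; in eight pairs out of ten the change is 1.3 kcal/mol or less; 302 pairs can be ranked at B3LYP/def2-SVP, and at B3LYP-D3(BJ)/def2-SVP the ranking is unchanged in 269, reversed in 2 and lost, as too close, in 31; that count includes this pair.

Given a further pair from this class, the difference at B3LYP/def2-SVP is kept as the estimate at B3LYP-D3(BJ)/def2-SVP, with 1.3 kcal/mol either way covering eight cases out of ten; the ranking is kept in 269 of 302 ranked pairs; the 0.7 kcal/mol of a difference compares with 7.8 kcal/mol for a reaction energy on its own: at least double; what is measured is the change of level, not the error of either level.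

For this pair the rule is off by 1.8 kcal/mol, a miss outside the 1.3 kcal/mol that covers eight pairs in ten; and the methylsulfonyl member keeps the lower reaction energy from B3LYP/def2-SVP to B3LYP-D3(BJ)/def2-SVP.

How often such an estimate holds was counted on some computed cases of the class; for further cases it may hold less often.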